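How far apart do two kinds of calculation place the barrier of this step, `O=CC1C[O:7][CH2:8]1>>[H][H].O=C[C@H]1C[O+:7]=[C-:8]1`, and what do I allow for on a next step of its kind?

H8a-H8b has to be made, C8-H8a and C8-H8b have to be broken, and O7-C8 rises to a double bond. A class means here the same pattern of bonds that form, break or change their order, between the same elements; its members are steps of two public data sets, computed anew.

Now take the molecules one at a time. One molecule goes in and two come out. The reactant, `O=CC1C[O:7][CH2:8]1`, is a saturated ring of four atoms, three carbons and one oxygen, with a formyl group on one of the carbons, and it carries no formal charges. The ring oxygen is O7. It bears no hydrogen and has a carbon on each side. One of those carbons is C8, a methylene carbon, and H8a and H8b are its two hydrogens. The other is a second methylene carbon, which has no label and keeps its hydrogens. C8 has one further neighbour, the ring carbon that bears the formyl group and one hydrogen. The formyl group stands unchanged on both sides of the arrow.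

H8a and H8b both leave C8, and they leave as one molecule, `[H][H]`. At the saddle point, C8, H8a and H8b form a three-membered ring, and O7-C8 lies outside that ring.

The other product is `O=C[C@@H]1[C-:8]=[O+:7]C1`, and the ring of four atoms is still there. What is new in it is the double bond between O7 and C8. O7 now bears a formal positive charge, and C8 bears a formal negative charge and no hydrogen. The carbon with the formyl group is drawn with a defined configuration in this product.

Both barriers are electronic energies in the gas phase, counted from the minimum at the reactant end of the path, on geometries from B3LYP-D3(BJ)/def2-SVP. The barrier of this step: 92.8 kcal/mol at M06-2X/def2-TZVP; 90.1 kcal/mol at ωB97M-V/def2-TZVP; the move, -2.7 kcal/mol. Over 75 steps of the class, computed alike, that change has a median of -2.8 kcal/mol; its middle eight tenths run from -3.0 kcal/mol to -2.5 kcal/mol: this step lies inside that span. For a next step of this class computed alike: add the class's median to the barrier at M06-2X/def2-TZVP and allow for 0.3 kcal/mol: in eight of ten or more of these steps the sum lay that near the barrier at ωB97M-V/def2-TZVP. This step's own sum, 90.0 kcal/mol, misses its barrier at ωB97M-V/def2-TZVP by 0.1 kcal/mol: within the allowance; with nothing added the two barriers lie 2.7 kcal/mol apart; this step is one of the 75 steps counted.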